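I begin with the drawing: `c1(N)ncnc2n(n[c:9]([CH:4]=[CH2:3])c12)[C@H]1[C@@H]([C@@H]([C@@H](CO)O1)O)O.[CH2:7][N:1](C)C>>OC[C@H]1O[C@@H](n2n[c:9](c3c(ncnc23)N)[CH:4][CH2:3][CH2:7][N:1](C)C)[C@H](O)[C@@H]1O`. The forecaster thought of a carbon radical and an alkene at once. What happens here is an addition of a carbon radical at the unsubstituted end of a vinyl arene.

I read the atoms. The dimethylaminomethyl radical has its unpaired electron on C7, and C7 is bonded to N1, which carries two methyl groups. In the substrate, C3 is the methylene end of the vinyl group. C4 is the inner vinyl carbon, and it stands on the ring carbon C9. The substrate also carries an amino group and a sugar ring with three hydroxyl groups. One bond forms as drawn, C3-C7. In the product C3-C4 becomes a single bond, and the unpaired electron stands on C4.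

Now the forecaster's reasoning, step by step. The forecaster reasoned that the lone pair on N1 made the radical at C7 strongly nucleophilic. It thought the vinyl group sat on an electron-poor, nitrogen-rich ring. The forecaster judged the polar match good. It reasoned that trading a pi bond for a sigma bond should release energy. The forecaster mistakenly thought the amino group's hold on the radical would be only partly lost, though it is wholly lost in the product, and still expected a clear gain from the new benzylic-type radical. It expected an early transition state with a long forming bond.

Then the forecaster argued about the height of the climb. It pictured the partners held together in a well by dispersion and perhaps by contacts with the ring or the amino and hydroxyl groups. It reasoned that this well would add to the climb. The forecaster expected the free-energy correction up to the transition state to be small and upward as soft modes stiffened. It concluded with one figure for the barrier and one for the forming bond.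

I turn to the calculation. I fix the terms: gas-phase free energy (low modes treated after Grimme, at 298 K and 1 atm) is meant, counted from the two partners' complex. Geometries and energies were obtained with a neural network potential, OrbMol v2.

How high is the climb? The calculation arrives at a barrier that comes to 4.7 kcal/mol. The blind forecast of 8.0 kcal/mol for the barrier was 3.3 kcal/mol too high. The barrier counts from a single conformer and arrangement of the partners, and a lower one is not ruled out.

I commit to that and take the whole step next. It comes with a reaction energy that comes to -20.0 kcal/mol from start to end of the path.

Now the geometry, one picture at a time. The reactant side has C3-C4 of length 1.33 Å at the reactant end of the path, C4-C9 measuring 1.47 Å in the path's first minimum and N1-C7 measuring 1.37 Å at the path's start. My next picture has a C3-C4 length of 1.35 Å in the transition structure, C4-C9 measuring 1.45 Å in the transition state and N1-C7 measuring 1.36 Å at the transition state. The other side of the step has C3-C4 measuring 1.49 Å at the product end of the path, C4-C9 measuring 1.39 Å at the end of the path and N1-C7 measuring 1.45 Å at the product end of the path. Beside them stands the new bond, with C3-C7 at 1.55 Å at the product end of the path.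

One distance remains, and I go to the saddle point for it. The optimised structure shows C3-C7 of length 2.40 Å at the saddle point. The guess of 2.33 Å for C3-C7 lay 0.07 Å too short. The potential was fitted to ωB97M-V in def2-TZVPD.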